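Which bonds have to be made and broken when this molecule splits in two: `C[C:1](N)([OH:4])[CH2:9][C:2](O)=[O:6]>>C[C:1](N)=[O:4].O[C:2]([OH:6])=[CH2:9]`?

A hydrogen-oxygen bond forms, a carbon-carbon bond breaks, a hydrogen-oxygen bond breaks, a carbon-carbon single bond becomes a double bond, a carbon-oxygen single bond becomes a double bond and a carbon-oxygen double bond becomes a single bond: this step and the other members of its class, steps that start from one molecule, taken from two public data sets and computed anew, share this pattern of bonds. In the steps of one class the same bonds change and the same ones share an atom; the members have at most 10 non-hydrogen atoms.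

Good question, so let us go through it slowly. O6-H4 has to be made, and O4-H4 and C1-C9 have to be broken, all in the same step. Now take the reactant, `C[C:1](N)([OH:4])[CH2:9][C:2](=[O:6])O`, which is a carboxylic acid. Its acid carbon is C2, which bears a hydroxyl group and the doubly bonded O6. The methylene carbon C9 joins C2 to C1. C1 is a carbon with four substituents: a methyl group, an amino group, C9 and the hydroxyl oxygen O4, which holds H4. At the saddle point the reacting atoms C1, C9, C2, O6, H4 and O4 form a ring of six atoms. Two molecules come out of the step. One is the amide `C[C:1](N)=[O:4]`, in which C1-O4 rises to a double bond. The other is `[CH2:9]=[C:2](O)[OH:6]`, in which C9-C2 rises to a double bond and C2-O6 drops to a single bond. Its C9 is now a methylene end, and its C2 bears two hydroxyl groups, one of them made of O6 and H4.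

On geometries from B3LYP-D3(BJ)/def2-SVP throughout: electronic energies in the gas phase, with barriers from the minimum at the reactant end of the path. The barrier of this step: 25.8 kcal/mol at B3LYP-D3(BJ)/def2-SVP; 32.6 kcal/mol at ωB97M-V/def2-TZVP; the move, +6.8 kcal/mol. That move has a median of +6.0 kcal/mol in its class (36 steps computed alike) and runs from +4.0 kcal/mol to +7.6 kcal/mol in eight of ten: this step lies inside that span. For a next step computed alike expect the barrier at ωB97M-V/def2-TZVP within 2.0 kcal/mol of its barrier at B3LYP-D3(BJ)/def2-SVP plus the class's median: in the class itself that held for eight of ten or more of the steps. This step's own barriers, 25.8 kcal/mol at B3LYP-D3(BJ)/def2-SVP and 32.6 kcal/mol at ωB97M-V/def2-TZVP, differ by 6.8 kcal/mol; the sum with the median, 31.8 kcal/mol, is 0.8 kcal/mol off, within the allowance. This step is one of the 36 steps counted.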